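`C[C:5]#[N+:8][S-:4].C[C:2]1=[CH:6]CCC1=O>>C[C:5]1=[N:8][S:4][C@@:2]2(C)C(=O)CC[C@@H:6]12`

`FC(F)[C:5]#[N+:8][S-:4].C[C:2]1=[CH:6]CCC1=O>>C[C@:2]12C(=O)CC[C@H:6]1[C:5](C(F)F)=[N:8][S:4]2`

The two reactions shown share their class: either one, taken from left to right as drawn, is a 1,3-dipolar cycloaddition of a nitrile sulfide to an alkene.

One swap separates the two: the methyl member has a methyl group on C5 of the nitrile sulfide, and the difluoromethyl member has a difluoromethyl group at that spot. Left-hand side of each: that nitrile sulfide, an open chain of C5, N8 and S4 with a formal plus charge on N8 and a formal minus charge on S4, and beside it the same methyl-substituted cyclopentenone, whose ring double bond is C2-C6. Right-hand side of each: one neutral molecule. The bond changes are the same for both members. C5-C6 forms, S4-C2 forms, and C6-C2 drops to a single bond. C5-N8 is drawn triple on the left and double on the right. No bond is lost outright, and the formal charges on N8 and S4 are gone. The product is bicyclic: a new five-membered ring with sulfur and nitrogen in it shares an edge with the cyclopentanone ring. The changed group stands directly on an atom whose bonds change, C5, on both sides: on the left on the nitrile carbon, on the right on the ring carbon that holds the double bond to N8 and the new bond to C6.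

For both members the reaction energy is taken between the separate, relaxed molecules of the two sides, right-hand side less left-hand side; lower means further towards the negative; at 1.0 kcal/mol or less apart, two reaction energies are too close to call; only the level changes; the reaction energies stay electronic and in the gas phase; the four numbers rest on the structures optimised at B3LYP-D3(BJ)/def2-SVP.

At B3LYP-D3(BJ)/def2-SVP the reaction energy of the methyl member is -38.1 kcal/mol and that of the difluoromethyl member -48.3 kcal/mol: a difference of 10.2 kcal/mol, and the difluoromethyl member lies lower.

The reaction energies at ωB97M-V/def2-TZVP are -45.0 kcal/mol (the methyl member) and -56.2 kcal/mol (the difluoromethyl member); the difluoromethyl member's reaction energy is the lower of the two, by 11.2 kcal/mol.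

Run the difluoromethyl member's reaction forwards and the methyl member's backwards, on paper: the energy of that exchange is the difluoromethyl member's reaction energy less the methyl member's.

The shifts from B3LYP-D3(BJ)/def2-SVP to ωB97M-V/def2-TZVP are -6.9 kcal/mol (the methyl member) and -7.9 kcal/mol (the difluoromethyl member): the difference goes from -10.2 kcal/mol to -11.2 kcal/mol, a change of 1.0 kcal/mol.

For 1,131 pairs from 621 reactions of the class, by size, reaction energies shift by 7.4 kcal/mol in the median and differences change by 0.5 kcal/mol; eight in ten differences change by no more than 1.1 kcal/mol; for the 879 pairs that can be ranked at B3LYP-D3(BJ)/def2-SVP, the ranking at ωB97M-V/def2-TZVP is the same in 798, reversed in none and too close to call in 81; this pair is part of that count.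

Given a further pair from this class, carry the difference at B3LYP-D3(BJ)/def2-SVP over unchanged; eight times out of ten the difference at ωB97M-V/def2-TZVP lies within 1.1 kcal/mol of that; in 798 of the 879 ranked pairs the lower member stays the same; one reaction energy alone shifts by 7.4 kcal/mol in the median, at least double the 0.5 kcal/mol of a difference; the accuracy of either level is not what these counts test.

This pair's own difference changes by 1.0 kcal/mol between the two settings, within the rule's 1.1 kcal/mol; and the difluoromethyl member keeps the lower reaction energy from B3LYP-D3(BJ)/def2-SVP to ωB97M-V/def2-TZVP.

How often such an estimate holds was counted on some computed cases of the class; for further cases it may hold less often.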